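Which way round does this azide add across this alkene, and what barrier does each orientation have?

Good question, and we can take it in order, beginning with the drawings. The azide is `N#CC[N:2]=[N+:3]=[N-:6]`: a chain of three nitrogens, N2, N3 and N6, with the cyanomethyl group on N2 and no substituent on N6. The alkene is `COC[CH:1]=[C:8](C)C`: C1 carries one hydrogen and the methoxymethyl group, and C8 carries two methyl groups. N2 and N6 are the two ends of the azide, and C1 and C8 are the two ends of the double bond. Those four atoms can pair up in two ways.

The paths are named after C8, the methyl-bearing carbon. On the path with the methyl-bearing carbon at substituted nitrogen, N2 bonds to C8 and N6 bonds to C1: `N#CC[N:2]=[N+:3]=[N-:6].COC[CH:1]=[C:8](C)C>>COC[C@@H:1]1[N:6]=[N:3][N:2](CC#N)[C:8]1(C)C`. On the path with the methyl-bearing carbon at terminal nitrogen, N2 bonds to C1 and N6 bonds to C8, and the product is `COC[C@H:1]1[N:2](CC#N)[N:3]=[N:6][C:8]1(C)C`. Two bonds form on each path. In each product C1-C8 drops to a single bond and N2-N3 drops to a single bond. Both product rings hold three nitrogens and two carbons, and the two differ in which carbon stands next to the nitrogen with the cyanomethyl group.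

Now for what a forecaster reasoned from these drawings alone. The forecaster reasoned that the alkene would be the electron-rich partner and the azide the electron-poor one. It reasoned that C1 should give up electron density first because that would leave positive character on C8 where the two methyl groups would stabilize it. The forecaster thought that N6 would be the electrophilic end of the azide and that it would pair with C1 while N2 would close onto C8. The forecaster argued that the opposite pairing would be mismatched in polarity. The forecaster expected that the path with the methyl-bearing carbon at substituted nitrogen would have the lower barrier. It judged that the cyanomethyl group on N2 would reduce that gap somewhat by meeting the methyl groups on C8.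

For the energies, unless something else is named, barriers are counted from the separated molecules and given in electronic energy, in the gas phase, at ωB97M-V/def2-TZVP//B3LYP-D3(BJ)/def2-SVP. As to the two barriers, the blind forecast that the methyl-bearing carbon at substituted nitrogen path would have the lower barrier does not hold: the barrier in electronic energy above the separated molecules at ωB97M-V/def2-TZVP//B3LYP-D3(BJ)/def2-SVP in the gas phase on the methyl-bearing carbon at terminal nitrogen path, 14.7 kcal/mol, is lower than that on the methyl-bearing carbon at substituted nitrogen path, 17.6 kcal/mol. The blind forecast of 2.5 kcal/mol for the gap by which the methyl-bearing carbon at substituted nitrogen path would lie below the other, both barriers taken in electronic energy above the separated molecules at ωB97M-V/def2-TZVP//B3LYP-D3(BJ)/def2-SVP in the gas phase, came out 5.4 kcal/mol too large.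

Those are the heights, so next we look at the shapes. At each transition state the two distances to watch are the new bonds. For how far the bonds have come, bond orders are Wiberg bond orders in the IAO basis, at B3LYP-D3(BJ)/def2-SVP.

On the path that joins N2 to C8, the saddle point shows lengths of 2.26 Å for N2-C8 and 2.14 Å for N6-C1 at the transition state of the methyl-bearing carbon at substituted nitrogen path. There, on average the two forming bonds stand at 31% of their change in bond order.

On the path that joins N2 to C1, the saddle point shows lengths of 2.21 Å for N2-C1 and 2.16 Å for N6-C8 at the transition state of the methyl-bearing carbon at terminal nitrogen path. Here, on average the two forming bonds stand at 32% of their change in bond order.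

With both saddle points in view, the methyl-bearing carbon at terminal nitrogen path is favoured over the methyl-bearing carbon at substituted nitrogen path, of the paths computed. As for the size of the gap, the barrier in electronic energy above the separated molecules at ωB97M-V/def2-TZVP//B3LYP-D3(BJ)/def2-SVP in the gas phase of the methyl-bearing carbon at substituted nitrogen path lies 2.9 kcal/mol above that of the methyl-bearing carbon at terminal nitrogen path.

What sets the two transition states apart? Start with their position along the path: the transition state is early in both paths. On the share of change made so far, the mean share of their change in bond order that the two forming bonds have made at the transition state of the methyl-bearing carbon at terminal nitrogen path, 32%, and that at the transition state of the methyl-bearing carbon at substituted nitrogen path, 31%, are about the same. Then there is the balance between the two forming bonds, where the synchronicity at the transition state of the methyl-bearing carbon at substituted nitrogen path, 0.87, is smaller than that at the transition state of the methyl-bearing carbon at terminal nitrogen path, 0.93.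

Turning to the two products, the reaction energy in electronic energy between the separate, relaxed molecules of the two sides at ωB97M-V/def2-TZVP//B3LYP-D3(BJ)/def2-SVP in the gas phase on the methyl-bearing carbon at substituted nitrogen path, -36.3 kcal/mol, is higher than that on the methyl-bearing carbon at terminal nitrogen path, -38.0 kcal/mol. For the reader who wants a second pair of barriers beside the first, the barrier in electronic energy above the separated molecules at B3LYP-D3(BJ)/def2-SVP in the gas phase on the methyl-bearing carbon at terminal nitrogen path, 7.4 kcal/mol, is lower than that on the methyl-bearing carbon at substituted nitrogen path, 10.7 kcal/mol.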